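Bonds to make and break in `C[Si](C)(C)[C:2]1=[CH:9][CH2:8]O[CH2:3]1>>C[Si](C)(C)[c:2]1[cH:9][cH:8]o[cH:3]1.[H][H]`: H8-H3 forms, H8-C8 breaks, C3-H3 breaks. Three other bonds stay in place and change order: C8-C9 and C2-C3 gain double-bond character, and C9-C2 drops to a single bond.

The reactant is a ring of five atoms, four carbons and one oxygen, with a trimethylsilyl group on one ring carbon. Reading round the ring: C2 carries the silyl group and is double-bonded to C9, C9 is joined to C8, C8 to the ring oxygen, the oxygen to C3, and C3 back to C2. So C8 and C3 both flank the oxygen, and each gives up one hydrogen, H8 from C8 and H3 from C3. The two hydrogens leave as one molecule, and the ring stays closed.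

As drawn, from left to right, this step is a loss of dihydrogen from a five-membered ring (a 1,4-elimination across the ring).

Open points for these notes: how high is the saddle point of this step? How much does that height depend on the level used for the energy, with the geometries kept? And does a continuum solvent move it?

Convention for everything below: energies are given in electronic energy at ωB97M-V/def2-TZVP//B3LYP-D3(BJ)/def2-SVP in the gas phase, unless something else is named, and a barrier is counted from the reactant at its lowest located minimum. The calculation gives this step a 53.1 kcal/mol barrier in electronic energy above the reactant at its lowest located minimum at ωB97M-V/def2-TZVP//B3LYP-D3(BJ)/def2-SVP in the gas phase.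

Now keep the structures and swap the level. On the geometries optimised at B3LYP-D3(BJ)/def2-SVP, the saddle point's and those of the minima on both sides, the barrier in electronic energy above the reactant at its lowest located minimum in the gas phase comes to 50.2 kcal/mol at B3LYP-D3(BJ)/def2-SVP, 55.2 kcal/mol at M06-2X/6-31G(d), 54.6 kcal/mol at M06-2X/def2-TZVP, 54.6 kcal/mol at ωB97X-D/def2-TZVP and 53.1 kcal/mol at ωB97M-V/def2-TZVP.

I also want each shift noted against the level that made the geometries. In electronic energy in the gas phase, the change from B3LYP-D3(BJ)/def2-SVP to M06-2X/6-31G(d)//B3LYP-D3(BJ)/def2-SVP raises the barrier, counted from the reactant at its lowest located minimum, by 5.0 kcal/mol. Next, in electronic energy in the gas phase, the change from B3LYP-D3(BJ)/def2-SVP to M06-2X/def2-TZVP//B3LYP-D3(BJ)/def2-SVP raises the barrier, counted from the reactant at its lowest located minimum, by 4.4 kcal/mol. And with the remaining level, in electronic energy in the gas phase, the change from B3LYP-D3(BJ)/def2-SVP to ωB97X-D/def2-TZVP//B3LYP-D3(BJ)/def2-SVP raises the barrier, counted from the reactant at its lowest located minimum, by 4.3 kcal/mol.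

Solvent comes last, two continuum models for each of two solvents. Going from the gas phase to a conductor-like polarizable continuum model of acetonitrile at B3LYP-D3(BJ)/def2-SVP, in electronic energy, moves the barrier, counted from the reactant at its lowest located minimum, by 0.2 kcal/mol, which counts as about the same, while going from the gas phase to the SMD (solvation model based on density) continuum model of acetonitrile at B3LYP-D3(BJ)/def2-SVP, in electronic energy, moves the barrier, counted from the reactant at its lowest located minimum, by 0.2 kcal/mol, which counts as about the same. On the other solvent's side, going from the gas phase to a conductor-like polarizable continuum model of toluene at B3LYP-D3(BJ)/def2-SVP, in electronic energy, moves the barrier, counted from the reactant at its lowest located minimum, by 0.1 kcal/mol, which counts as about the same, while going from the gas phase to the SMD (solvation model based on density) continuum model of toluene at B3LYP-D3(BJ)/def2-SVP, in electronic energy, moves the barrier, counted from the reactant at its lowest located minimum, by 0.3 kcal/mol, which counts as about the same.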